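How much does it cost this open-chain ylide to become a ring? The step as drawn is `CO[C:4](=[O:3])[CH-:2][N+:7]#[C:1]c1cccc(Cl)c1>>CO[c:4]1[o:3][c:1](-c2cccc(Cl)c2)[n:7][cH:2]1`.

The step drawn here, read from left to right, is a ring closure of a C-acyl nitrile ylide to an oxazole.

Start with the left-hand structure. C2 carries the formal negative charge and N7 the formal positive charge. C2 sits between N7 and the ester carbon C4, and C4 holds the methoxy group and the carbonyl oxygen O3. At the other end of the chain, C1 is triple-bonded to N7 and carries the chlorophenyl ring. In the drawn product, C1, O3, C4, C2 and N7 make up a five-membered ring.

One bond forms, C1-O3, and no bond breaks. The drawing also redistributes the rest: C1-N7 drops to a double bond, C4-O3 drops to a single bond, and C2-C4 rises to a double bond. How close are O3 and C1 at the saddle point, and how much of this bond shuffling has happened by then?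

The optimised saddle point has C1-O3 measuring 2.26 Å at the transition state, and the finished ring has C1-O3 measuring 1.38 Å at the product end of the path. The charges are IAO charges and the bond orders are of Wiberg's kind, in the IAO basis, at B3LYP-D3(BJ)/def2-SVP. The new bond stands at a bond order of 0.22 for C1-O3 at the transition state, and C1-O3 has made 18% of its change in bond order. The bonds of the old chain show a bond order of 2.11 for C1-N7, a bond order of 1.53 for C4-O3 and a bond order of 1.20 for C2-C4.

Does O3 pay in electrons as it reaches C1? The oxygen carries -0.49 e on O3 at the reactant end of the path and then -0.50 e on O3 at the transition state. Its partner C1 has 0.06 e on C1 at the reactant end of the path and then 0.23 e on C1 at the transition state.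

Where does this point lie between the two ends? The transition state is early, and along the path the bonds change in one stage.

That leaves the cost from the opening question. Unless something else is named, an energy here is an electronic energy at ωB97M-V/def2-TZVP on geometries from B3LYP-D3(BJ)/def2-SVP in the gas phase and a barrier is counted from the reactant at its lowest located minimum. For closing the ring, the calculation gives a barrier of 6.2 kcal/mol at ωB97M-V/def2-TZVP//B3LYP-D3(BJ)/def2-SVP in the gas phase, in electronic energy, above the reactant at its lowest located minimum. And where does the step end? Computed from end to end, it comes out with a -31.7 kcal/mol reaction energy at ωB97M-V/def2-TZVP//B3LYP-D3(BJ)/def2-SVP in the gas phase, in electronic energy, between the reactant and the product, each at its lowest located minimum.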